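Let us put both partners on the board and read what is drawn. The first is `CC(=O)[CH:6]=[N+:9]=[N-:4]`. Its carbon C6 carries one hydrogen and an acetyl group, and it is joined to N9, which bears the formal positive charge. N9 in turn is joined to the terminal N4, which bears the formal negative charge. The second partner is `NC(=O)[CH:1]=[CH2:8]`. Here C1 carries the primary amide group and one hydrogen, while C8 is the plain methylene end of the alkene.

Now the product, `CC(=O)[C@H:6]1[N:9]=[N:4][C@H:1](C(N)=O)[CH2:8]1`. It holds a ring of five atoms: C6, N9, N4, C1 and C8. To close that ring, two bonds are needed. C6-C8 forms, linking the acetyl-bearing carbon to the methylene end. N4-C1 forms, linking the terminal nitrogen to the carbon that carries the amide. Inside the partners, C6-N9 drops to a single bond, and C8-C1 drops to a single bond as well. The formal charges on the two nitrogens are gone in the product, and both C6 and C1 have become stereocentres.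

So we have our questions. How high is the climb? Where on the path does the transition state lie? Does the ring close in one go, or is there a stop on the way? And how do the two forming bonds stand relative to each other as we walk along?

We need two conventions to read what comes next. For the energies, what follows is electronic energy at B3LYP-D3(BJ)/def2-SVP in the gas phase wherever nothing else is named, with each barrier counted from the complex of the two partners. For the bonding, the bond orders are of Wiberg's kind, in the IAO basis.

We start at the reactant end and look at the two gaps that have to close, the carbon-carbon one and the nitrogen-carbon one. In the calculation, at 3% of the stretch of the path in which the bonds change the electronic energy at B3LYP-D3(BJ)/def2-SVP in the gas phase is 8.3 kcal/mol above the complex of the two partners, with C6-C8 at 2.59 Å (bond order 0.07), N4-C1 at 2.64 Å (0.05).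

Next we ask about the top of the profile. The reacting atoms there form a ring of five atoms. As for its place, the transition state lies at 40% of the stretch of the path in which the bonds change, and judged by how far the bond changes have come, the transition state is early. The path's own summit gives a barrier in electronic energy above the complex of the two partners at B3LYP-D3(BJ)/def2-SVP in the gas phase that comes to 18.7 kcal/mol. Single points on the same geometries yield a barrier in electronic energy above the complex of the two partners at ωB97M-V/def2-TZVP//B3LYP-D3(BJ)/def2-SVP in the gas phase that comes to 20.4 kcal/mol.

What about a stop on the way? On that, the path runs in one stage.

Then the two new bonds, each taken by its own midpoint. For the carbon-carbon contact, C6-C8 reaches half of its change at 44% of the stretch of the path in which the bonds change. For the nitrogen-carbon contact, N4-C1 reaches half of its change at 55% of that stretch.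

Finally we walk on toward the product side and look once again at the same two distances and at the energy that goes with them. Computed there, at 75% of the stretch of the path in which the bonds change the electronic energy at B3LYP-D3(BJ)/def2-SVP in the gas phase is 0.3 kcal/mol above the complex of the two partners, with C6-C8 at 1.64 Å (bond order 0.90), N4-C1 at 1.95 Å (0.68).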